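`CC(C)(C1CC1)[C:2]#[CH:8].C[B:7](C)[Cl:9]`

Let me look at the structures. The alkyne is terminal: C8 carries a hydrogen, and C2 is bonded to a quaternary carbon that bears two methyl groups and a cyclopropyl group. On the other molecule, B7 holds two methyl groups and the chlorine Cl9. The reaction as drawn is `CC(C)(C1CC1)[C:2]#[CH:8].C[B:7](C)[Cl:9]>>CC(C)(C1CC1)/[C:2](=[CH:8]/[B:7](C)C)[Cl:9]`.

The step drawn here, read from left to right, is a haloboration of an alkyne, boron and the halogen adding to one side over four centres.

What has to change? C8-B7 forms. C2-Cl9 forms. B7-Cl9 breaks. C8-C2 is drawn triple on the left and double on the right. In the product, boron stands on C8, the carbon with the hydrogen, and chlorine stands on C2, next to the quaternary carbon.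

Now the geometries. The saddle point and the minima on both sides were optimised at B3LYP-D3(BJ)/def2-SVP, in gas phase. Every other level here is a single point on those geometries. How high is the barrier at each level? How far does the number differ from one level to the next? And what is the reaction energy at each? Unless something else is named, an energy here is an electronic energy at B3LYP-D3(BJ)/def2-SVP in the gas phase and a barrier is counted from the separated molecules.

I take the shifts first. I start with the pair of levels that shares one basis set. Set against B3LYP-D3(BJ)/def2-SVP, B3LYP/6-31G(d)//B3LYP-D3(BJ)/def2-SVP raises the barrier, counted from the separated molecules, by 7.3 kcal/mol; both barriers are in electronic energy in the gas phase. Next comes the partner in that pair: set against B3LYP-D3(BJ)/def2-SVP, B3LYP-D3(BJ)/6-31G(d)//B3LYP-D3(BJ)/def2-SVP moves the barrier, counted from the separated molecules, by 0.8 kcal/mol: the two values count as about the same; both barriers are in electronic energy in the gas phase. Now I turn to a second family of levels, starting on the basis set of the geometry's own level. Set against B3LYP-D3(BJ)/def2-SVP, ωB97X-D/def2-SVP//B3LYP-D3(BJ)/def2-SVP raises the barrier, counted from the separated molecules, by 2.6 kcal/mol; both barriers are in electronic energy in the gas phase. Same family, other basis set: set against B3LYP-D3(BJ)/def2-SVP, ωB97X-D/6-311+G(d,p)//B3LYP-D3(BJ)/def2-SVP raises the barrier, counted from the separated molecules, by 5.2 kcal/mol; both barriers are in electronic energy in the gas phase. The last level keeps that basis set and has a different functional: set against B3LYP-D3(BJ)/def2-SVP, M06-2X/6-311+G(d,p)//B3LYP-D3(BJ)/def2-SVP raises the barrier, counted from the separated molecules, by 6.1 kcal/mol; both barriers are in electronic energy in the gas phase.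

Now the barriers themselves, in the same order. My starting point is a 9.8 kcal/mol barrier at B3LYP-D3(BJ)/def2-SVP in the gas phase, in electronic energy, above the separated molecules. The pair opens with a 17.1 kcal/mol barrier at B3LYP/6-31G(d)//B3LYP-D3(BJ)/def2-SVP in the gas phase, in electronic energy, above the separated molecules. Its partner shows a 9.0 kcal/mol barrier at B3LYP-D3(BJ)/6-31G(d)//B3LYP-D3(BJ)/def2-SVP in the gas phase, in electronic energy, above the separated molecules. The second family has a 12.4 kcal/mol barrier at ωB97X-D/def2-SVP//B3LYP-D3(BJ)/def2-SVP in the gas phase, in electronic energy, above the separated molecules. With its other basis set, the calculation arrives at a 15.0 kcal/mol barrier at ωB97X-D/6-311+G(d,p)//B3LYP-D3(BJ)/def2-SVP in the gas phase, in electronic energy, above the separated molecules. The last level comes to a 15.9 kcal/mol barrier at M06-2X/6-311+G(d,p)//B3LYP-D3(BJ)/def2-SVP in the gas phase, in electronic energy, above the separated molecules.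

That leaves the two ends of the step, again in the same order. The geometry's own level has a -14.2 kcal/mol reaction energy at B3LYP-D3(BJ)/def2-SVP in the gas phase, in electronic energy, between the separate, relaxed molecules of the two sides. The pair opens with a -6.5 kcal/mol reaction energy at B3LYP/6-31G(d)//B3LYP-D3(BJ)/def2-SVP in the gas phase, in electronic energy, between the separate, relaxed molecules of the two sides. Its partner shows a -14.3 kcal/mol reaction energy at B3LYP-D3(BJ)/6-31G(d)//B3LYP-D3(BJ)/def2-SVP in the gas phase, in electronic energy, between the separate, relaxed molecules of the two sides. The second family has a -13.9 kcal/mol reaction energy at ωB97X-D/def2-SVP//B3LYP-D3(BJ)/def2-SVP in the gas phase, in electronic energy, between the separate, relaxed molecules of the two sides. Its other basis set brings a -10.6 kcal/mol reaction energy at ωB97X-D/6-311+G(d,p)//B3LYP-D3(BJ)/def2-SVP in the gas phase, in electronic energy, between the separate, relaxed molecules of the two sides. The last level comes to a -9.0 kcal/mol reaction energy at M06-2X/6-311+G(d,p)//B3LYP-D3(BJ)/def2-SVP in the gas phase, in electronic energy, between the separate, relaxed molecules of the two sides.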